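`CC[N:3]=[N+:5]=[N-:1].CS(=O)(=O)[C:2](C)=[CH2:9]`

What does exchanging one group on the azide nitrogen N3 do to the barrier of this ring closure, and where in the transition state does the exchange show?

The ethyl member is drawn as `CC[N:3]=[N+:5]=[N-:1].CS(=O)(=O)[C:2](C)=[CH2:9]>>CC[N:3]1[N:5]=[N:1][CH2:9][C@@:2]1(C)S(C)(=O)=O`. The vinyl member is drawn as `C=C[N:3]=[N+:5]=[N-:1].CS(=O)(=O)[C:2](C)=[CH2:9]>>C=C[N:3]1[N:5]=[N:1][CH2:9][C@@:2]1(C)S(C)(=O)=O`. The partner `[CH2:9]=[C:2](C)S(C)(=O)=O` is the same in both: C2 carries a methyl group and the methylsulfonyl group, and C9 is the methylene end of the double bond. Two new bonds form in the drawing, N3-C2 and N1-C9, and a ring of five atoms closes. C2-C9 drops to a single bond, as does N3-N5. The group that varies therefore stands directly on an atom that gains a bond, while N1 lies at the far end of the azide chain.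

Does the exchange reach the barrier at all, and in which direction? Unless something else is named, barriers are counted from the separated molecules and given in electronic energy, in the gas phase, at ωB97M-V/def2-TZVP//B3LYP-D3(BJ)/def2-SVP. In the calculation, going from the vinyl member to the ethyl member lowers the barrier in electronic energy above the separated molecules at ωB97M-V/def2-TZVP//B3LYP-D3(BJ)/def2-SVP in the gas phase by 2.1 kcal/mol, from 17.4 kcal/mol to 15.3 kcal/mol.

Where along the path does each member reach its saddle point? For the quantities from here on, by bond order is meant the Wiberg bond order in the IAO basis, by charge the IAO charge, at B3LYP-D3(BJ)/def2-SVP. On position, the transition state is early in both members.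

What do the two new bonds look like there? The varied group stands on N3. The bond to ask about is N3-C2, and then N1-C9, at the other end of the azide. Within the vinyl member, N1-C9 at the transition state of the vinyl member, 2.05 Å, is shorter than N3-C2, 2.14 Å. The optimised structure of the other member has the same kind of pair: N1-C9 at the transition state of the ethyl member, 2.02 Å, is shorter than N3-C2, 2.13 Å. Across the pair, the two members are about the same in the N3-C2 distance, the N1-C9 distance, the charge on C2 and the charge on C9, all at the transition state.

Does charge on the azide nitrogens set the members apart? At the changed atom, the charge on N3 at the transition state of the ethyl member, -0.19 e, is more negative than that at the transition state of the vinyl member, -0.16 e. At the opposite terminus, the charge on N1 at the transition state of the vinyl member, -0.14 e, is more positive than that at the transition state of the ethyl member, -0.17 e.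

Where does the step end? For the two products, the reaction energy in electronic energy between the separate, relaxed molecules of the two sides at ωB97M-V/def2-TZVP//B3LYP-D3(BJ)/def2-SVP in the gas phase for the vinyl member, -31.9 kcal/mol, and that for the ethyl member, -32.6 kcal/mol, are about the same.

And how does the pair look with the energies taken at the geometry's own level? The barrier in electronic energy above the separated molecules at B3LYP-D3(BJ)/def2-SVP in the gas phase for the vinyl member, 9.1 kcal/mol, is higher than that for the ethyl member, 6.1 kcal/mol.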